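Which groups sit on or next to the reacting atoms of `Cl[C:4]#[N+:1][O-:5].O=C1C=CC(=O)[CH:3]=[C:8]1Br>>O=C1C=CC(=O)[C@@H:3]2[C:4](Cl)=[N:1][O:5][C@:8]12Br`? Chlorine sits on C4, bromine on C8 and one hydrogen on C3, and a carbonyl carbon stands next to each of C3 and C8. As drawn, from left to right, this step is a 1,3-dipolar cycloaddition of a nitrile oxide to an alkene.

What brings C4 to the step? `[O-:5][N+:1]#[C:4]Cl` is a chain of C4, N1 and O5, capped by chlorine at C4. C4 is triple-bonded to N1, N1 holds a formal positive charge, and O5, singly bonded to N1, holds a formal negative charge.

And the alkene partner? `O=C1C=CC(=O)[C:8](Br)=[CH:3]1` is a bromoquinone, a six-membered carbon ring with two carbonyl groups and two ring double bonds. C3-C8 is the double bond that reacts. The other ring double bond bears a hydrogen on each of its carbons and stands unchanged in the product, as do both carbonyl groups.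

Which bonds form? Two do: C4-C3 forms between the carbon bearing chlorine and the carbon bearing hydrogen, and O5-C8 forms between the oxygen and the carbon bearing bromine.

Which bonds lose order as drawn? C3-C8 drops to a single bond. C4-N1 drops from a triple bond to a double bond. The formal charges on N1 and O5 are absent from the drawn product.

What is new in `O=C1C=CC(=O)[C@@:8]2(Br)[O:5][N:1]=[C:4](Cl)[C@@H:3]12`? A five-membered ring of C3, C4, N1, O5 and C8 is fused to the six-membered ring along C3-C8. C8 now bears both bromine and oxygen, C3 keeps its hydrogen, and the chlorine stays on C4. C3 and C8 are stereocentres as drawn.

Electronic energies in the gas phase, barriers from the complex of the two partners; both levels on geometries from B3LYP-D3(BJ)/def2-SVP. From the separated molecules this step's barrier at B3LYP-D3(BJ)/def2-SVP reads 1.5 kcal/mol; they first bind to a complex 7.9 kcal/mol below them, and from that complex the barriers here are counted. Keep basis-set superposition in mind: with a double-zeta basis, partners that sit close use each other's basis functions, so the complex and the saddle point both come out a few kcal/mol too low relative to the separated molecules.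

This step's barrier reads 9.4 kcal/mol at B3LYP-D3(BJ)/def2-SVP and 12.7 kcal/mol at ωB97M-V/def2-TZVP, a move by +3.3 kcal/mol. Eight of ten of the 1,474 steps of its class computed alike show a move between +1.7 kcal/mol and +3.5 kcal/mol, with a median of +2.7 kcal/mol: this step lies inside that span. Add the class's median to a barrier at B3LYP-D3(BJ)/def2-SVP: in eight of ten or more of these steps the sum lay within 1.0 kcal/mol of the barrier at ωB97M-V/def2-TZVP; on a next step of the class allow for as much. For this step too the sum came within the allowance: 12.1 kcal/mol, 0.6 kcal/mol from its barrier at ωB97M-V/def2-TZVP; with nothing added the two barriers lie 3.3 kcal/mol apart; this step is itself among the 1,474 steps counted.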